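`c1ccc([N+:3](=[CH2:8])[O-:5])cc1.FC(F)(F)[CH:6]=[CH2:1]`

What happens to this cycloaddition when the formyl group on C6 of the alkene gives way to a trifluoromethyl group?

The single change is the group on C6, and nothing else differs. Let us draw the trifluoromethyl reaction: `c1ccc([N+:3](=[CH2:8])[O-:5])cc1.FC(F)(F)[CH:6]=[CH2:1]>>FC(F)(F)[C@@H:6]1[O:5][N:3](c2ccccc2)[CH2:8][CH2:1]1`. The formyl member starts from the same partner, `C=[N+]([O-])c1ccccc1`, and meets `C=CC=O` in place of `C=CC(F)(F)F`.

Now read the drawing. N3 carries the plus charge and O5 the minus charge. C8 is double-bonded to N3, and C1 is double-bonded to C6. In the product, C8-C1 is a new bond and O5-C6 is a new bond, and the ring runs through C6, O5, N3, C8 and C1, five atoms in all. C8-N3 drops to a single bond, and C1-C6 drops to a single bond. The varied group therefore stands directly on an atom that gains a bond.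

That leaves three open questions. What does the group do to the barrier, what does it do to the two new bonds, and where does the step end?

Take the barrier to begin with, and unless the sentence names something else, read every energy as electronic energy at ωB97M-V/def2-TZVP on geometries from B3LYP-D3(BJ)/def2-SVP in the gas phase and every barrier as measured from the separated molecules. In the calculation, going from the formyl member to the trifluoromethyl member raises the barrier in electronic energy above the separated molecules at ωB97M-V/def2-TZVP//B3LYP-D3(BJ)/def2-SVP in the gas phase by 1.6 kcal/mol, from 4.8 kcal/mol to 6.4 kcal/mol.

Next, look at each transition state. Each one is exo, with the reacting atoms in a ring of five atoms, and the formyl group there is s-cis. Along the path, the transition state is early in both members. For what comes now, bond orders are Wiberg bond orders in the IAO basis and charges are IAO charges, at B3LYP-D3(BJ)/def2-SVP.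

Start with O5-C6, the new bond on the atom that carries the group, and set it beside the new bond at the other end of the alkene. At the transition state of the formyl member, O5-C6 is less advanced than C8-C1. How evenly do the two new bonds develop in each member? The synchronicity at the transition state of the trifluoromethyl member, 0.86, is larger than that at the transition state of the formyl member, 0.68.

What charge sits on C1, the alkene carbon that bonds to C8? The charge on C1 at the transition state of the trifluoromethyl member, -0.30 e, is more negative than that at the transition state of the formyl member, -0.26 e. Elsewhere, the two members are about the same in the mean share of their change in bond order that the two forming bonds have made, the charge on C8, the charge on O5 and the charge on C6, all at the transition state.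

Where does the step end? The reaction energy in electronic energy between the separate, relaxed molecules of the two sides at ωB97M-V/def2-TZVP//B3LYP-D3(BJ)/def2-SVP in the gas phase for the formyl member, -37.3 kcal/mol, is higher than that for the trifluoromethyl member, -40.8 kcal/mol.

And what do the energies from the geometry calculation itself show? The barrier in electronic energy above the separated molecules at B3LYP-D3(BJ)/def2-SVP in the gas phase for the formyl member, -2.2 kcal/mol, is lower than that for the trifluoromethyl member, 0.4 kcal/mol.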